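Look at the five-membered ring in `C[B:3](C)[C@H:4]1[CH:7]=[CH:8][CH:5]=[C:1]1Br` and tell me what sits where. C4 is the one saturated ring carbon, and it carries a hydrogen and the dimethylboryl group, whose boron is labelled B3. What are its neighbours? On one side stands C7, a vinylic carbon with a plain hydrogen; on the other stands C1, a vinylic carbon bearing the bromine. C8 and C5 complete the ring, and the drawn double bonds are C8-C7 and C1-C5.

Boron has two neighbouring carbons to move to, and there is your fork. The shift onto the substituted carbon, `C[B:3](C)[C@H:4]1[CH:7]=[CH:8][CH:5]=[C:1]1Br>>C[B:3](C)[C@@:1]1(Br)[CH:4]=[CH:7][CH:8]=[CH:5]1`, forms B3-C1 and breaks B3-C4. It ends at `CB(C)C1(Br)C=CC=C1`, with bromine and boron on one ring carbon. The shift away from the group, `C[B:3](C)[C@H:4]1[CH:7]=[CH:8][CH:5]=[C:1]1Br>>C[B:3](C)[C@@H:7]1[CH:4]=[C:1](Br)[CH:5]=[CH:8]1`, forms B3-C7 and breaks the same B3-C4. It ends at `CB(C)[C@H]1C=CC(Br)=C1`, with bromine still on a vinylic carbon.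

What would you predict from the drawings alone? The forecaster pictured a bridged transition state on both paths, with the empty orbital on boron shared between the departing and the receiving carbon. The receiving carbon would then act as an electron donor toward boron. At C7 the pi electrons should be freely available, and the methyl groups on boron would meet only a hydrogen. The forecaster reasoned that bromine would make C1 a poorer donor, and that it would occupy the space where the boryl group would have to arrive. The forecaster expected that the shift away from the group would have the lower barrier, and that the margin would be moderate, since only the substituent at the terminus would differ.

Energies are given in electronic energy at ωB97M-V/def2-TZVP//B3LYP-D3(BJ)/def2-SVP in the gas phase, unless something else is named, and a barrier is counted from the reactant at its lowest located minimum. On the order of the two barriers, the blind forecast that the shift away from the group path would have the lower barrier holds: the barrier in electronic energy above the reactant at its lowest located minimum at ωB97M-V/def2-TZVP//B3LYP-D3(BJ)/def2-SVP in the gas phase on the shift onto the substituted carbon path, 9.0 kcal/mol, is higher than that on the shift away from the group path, 4.3 kcal/mol. The blind forecast of 4.0 kcal/mol for the gap by which the shift away from the group path would lie below the other, both barriers taken in electronic energy above the reactant at its lowest located minimum at ωB97M-V/def2-TZVP//B3LYP-D3(BJ)/def2-SVP in the gas phase, came out 0.7 kcal/mol too small, which counts as a hit.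

How do the two paths stand side by side in the calculation? There, the shift away from the group path is favoured over the shift onto the substituted carbon path, of the paths computed, and the barrier in electronic energy above the reactant at its lowest located minimum at ωB97M-V/def2-TZVP//B3LYP-D3(BJ)/def2-SVP in the gas phase of the shift away from the group path lies 4.7 kcal/mol below that of the shift onto the substituted carbon path.

Now walk up to each saddle point, and keep your eye on boron. Bond orders are Wiberg bond orders in the IAO basis and charges are IAO charges, at B3LYP-D3(BJ)/def2-SVP. Take the new bond on each path: in the calculation, B3-C1 stands at 58% of its change in bond order at the transition state of the shift onto the substituted carbon path, and B3-C7 stands at 57% of its change in bond order at the transition state of the shift away from the group path. What about the bond that boron leaves, and the two atoms it joins? The two paths are about the same in the share of its change in bond order that B3-C4 has made, the charge on B3 and the charge on C4, all at the transition state.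

Then you can spend your attention on what differs between the paths. What do you see at the carbon taking up boron? The optimised structures have C1 with a charge of -0.11 e at the transition state of the shift onto the substituted carbon path, and beside it C7 with a charge of -0.19 e at the transition state of the shift away from the group path.

How far along the path do the saddle points stand? The transition state is central in both paths.

Now compare the two sides of each step. The reaction energy in electronic energy between the separate, relaxed molecules of the two sides at ωB97M-V/def2-TZVP//B3LYP-D3(BJ)/def2-SVP in the gas phase on the shift onto the substituted carbon path, 2.0 kcal/mol, and that on the shift away from the group path, 1.0 kcal/mol, are about the same.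

One look at the barriers once more, with the functional used for the geometries: the barrier in electronic energy above the reactant at its lowest located minimum at B3LYP-D3(BJ)/def2-SVP in the gas phase on the shift onto the substituted carbon path, 9.7 kcal/mol, is higher than that on the shift away from the group path, 4.7 kcal/mol.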